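How different are the two carbon-carbon contacts at the saddle point of this step? The drawn step: `O=[C:1]=[C:5](Cl)Cl.CN(C)C(=O)C(C)(C)[C:3]#[CH:8]>>CN(C)C(=O)C(C)(C)[C:3]1=[CH:8][C:5](Cl)(Cl)[C:1]1=O`. The step drawn here, read from left to right, is a [2+2] cycloaddition of a ketene with an alkyne to a cyclobutenone. Partner A is `O=[C:1]=[C:5](Cl)Cl`, which bears C1 and C5, and partner B is `[CH:8]#[C:3]C(C)(C)C(=O)N(C)C`, which bears C3 and C8.

Reading the drawing: C1 is the ketene carbon that carries the oxygen, and C5 is the carbon that carries both chlorines. C3 is the internal alkyne carbon, joined to a quaternary carbon with two methyl groups and the dimethylamide group. C8 is the terminal alkyne carbon, with its one hydrogen. Two bonds form, C5-C8 and C1-C3. C5-C1 drops to a single bond, and C3-C8 goes from triple to double as drawn. The product ring is four-membered. Open points: how close is each pair of carbons at the saddle point, which new bond has come further, and what does it cost to get there?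

Start with the geometry. The transition state has 2.75 Å for C5-C8 and 1.71 Å for C1-C3 at the transition state, and the product end of the path has a C5-C8 distance of 1.51 Å at the product end of the path and a C1-C3 distance of 1.50 Å. The charges are IAO charges and the bond orders are of Wiberg's kind, in the IAO basis, at B3LYP-D3(BJ)/def2-SVP. At the transition state the two forming bonds stand at C5-C8 with a bond order of 0.15 at the transition state and C1-C3 with a bond order of 0.57. The old multiple bonds stand at C5-C1 with a bond order of 1.39 and C3-C8 with a bond order of 2.24. At the transition state, C5-C8 is less advanced than C1-C3. In terms of progress, C5-C8 has made 15% of its change in bond order at the transition state, and C1-C3 has made 57% of its change in bond order. Where does that put the saddle point on the path? On average the two forming bonds stand at 36% of their change in bond order, and the saddle point is early. What moves in the reaction coordinate? The calculation has a single imaginary frequency of 78i cm-1, and in that mode C1-C3 makes up 97% of the stretching of the two forming bonds in the imaginary mode.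

Now the energies. What follows is free energy (harmonic, 1 atm) at ωB97M-V/def2-TZVP on geometries from B3LYP-D3(BJ)/def2-SVP in the gas phase, with each barrier counted from the separated molecules, wherever nothing else is named. Which frontier pairing has the narrower gap? The gap from the HOMO of partner B to the LUMO of partner A at B3LYP-D3(BJ)/def2-SVP, 4.0 eV, is smaller than the gap from the HOMO of partner A to the LUMO of partner B at B3LYP-D3(BJ)/def2-SVP, 6.9 eV. Next, the atoms of C1-C3. The carbon of partner A goes from 0.41 e on C1 at the reactant end of the path to 0.30 e on C1 at the transition state. The carbon of partner B goes from -0.03 e on C3 at the reactant end of the path to 0.03 e on C3 at the transition state.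

What does bending each partner into shape cost? The electronic distortion energy of partner A at B3LYP-D3(BJ)/def2-SVP in the gas phase, 30.2 kcal/mol, is larger than that of partner B, 7.9 kcal/mol. The full balance at the saddle point: the 30.2 kcal/mol of electronic energy to distort partner A, the 7.9 kcal/mol of electronic energy to distort partner B and the electronic interaction energy of -29.2 kcal/mol between them add up to the barrier of 8.9 kcal/mol in electronic energy above the separated molecules at B3LYP-D3(BJ)/def2-SVP in the gas phase.

How high is the climb in free energy? The calculation puts the step at a 30.7 kcal/mol barrier above the separated molecules, in free energy (harmonic, 1 atm) at ωB97M-V/def2-TZVP//B3LYP-D3(BJ)/def2-SVP in the gas phase. And where does the step end? It closes with a reaction energy of -39.6 kcal/mol between the separate, relaxed molecules of the two sides, in free energy (harmonic, 1 atm) at ωB97M-V/def2-TZVP//B3LYP-D3(BJ)/def2-SVP in the gas phase.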